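`C[CH:3]=O.C[C@H:8]1O[CH2:5]1`

On seeing the two molecules, the forecaster pictured a closed array of four reacting atoms in which two single bonds give way while two others are made. The forecaster reasoned that overlap in such an array would be poor. It reasoned that opening the small ring and gaining a bond to the acyl carbon should make the product the stabler side, and that this should pull the saddle point somewhat toward the reactants. The forecaster judged that the intrinsic difficulty of the array would outweigh that help, so a very high barrier was expected. The methyl group on C8 was thought to steady the carbon while the ring bond stretches, and its net effect on the barrier was expected to be small. The new carbon-carbon bond was expected to be long at the saddle point, and the ring bond was expected to be stretched beyond a normal single bond. With the hydrogen pictured roughly midway between its two carbons, the forecaster concluded that the transition state would be central.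

The structures as drawn fix the bookkeeping. In this step partner A is `C[CH:3]=O`, which bears C3 and H3, and partner B is `C[C@@H:8]1[CH2:5]O1`, which bears C5 and C8. The whole change is written `C[CH:3]=O.C[C@H:8]1O[CH2:5]1>>C[C:3](=O)[C@@H:8](C)O[CH3:5]`. C3-H3 breaks and C8-C5 breaks, while C5-H3 forms and C8-C3 forms. The ring oxygen keeps its bonds to C8 and to C5, and the product is `[CH3:5]O[C@H:8](C)[C:3](C)=O`. The reacting atoms C3, H3, C5 and C8 form a ring of four atoms at the transition state.

The geometry comes next, beginning with the bond between the two partners. The optimised saddle point has C8-C3 measuring 2.03 Å at the transition state, against C8-C3 measuring 1.54 Å at the product end of the path. The blind forecast of 2.15 Å for C8-C3 at the transition state is 0.12 Å longer than the calculated value and counts as a hit. The ring bond starts from C8-C5 measuring 1.47 Å at the reactant end of the path, and the saddle point shows C8-C5 measuring 2.00 Å at the transition state. On this second distance, the forecast of 2.05 Å for C8-C5 is 0.05 Å longer than the calculated value and counts as a hit. The hydrogen is located by C3-H3 measuring 1.17 Å and C5-H3 measuring 1.83 Å. It thus lies nearer to C3, rather than roughly midway as the forecaster had pictured.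

The height of the saddle point needs a convention: barriers are counted from the separated molecules; unless something else is named they are given in electronic energy, in the gas phase, at M06-2X/def2-TZVP//B3LYP-D3(BJ)/def2-SVP. At the level of the geometry the calculation gives a barrier in electronic energy above the separated molecules at B3LYP-D3(BJ)/def2-SVP in the gas phase that comes to 78.3 kcal/mol. That climb can be divided between the two molecules, and the electronic distortion energy of partner A at B3LYP-D3(BJ)/def2-SVP in the gas phase, 15.6 kcal/mol, is smaller than that of partner B, 61.4 kcal/mol. The remaining term is an electronic interaction energy of 1.4 kcal/mol between the two distorted partners at the transition state at B3LYP-D3(BJ)/def2-SVP in the gas phase. The single-point energy yields a barrier in electronic energy above the separated molecules at M06-2X/def2-TZVP//B3LYP-D3(BJ)/def2-SVP in the gas phase that comes to 87.2 kcal/mol. As to the height, the blind forecast of 70.0 kcal/mol for the barrier in electronic energy above the separated molecules at M06-2X/def2-TZVP//B3LYP-D3(BJ)/def2-SVP in the gas phase lies 17.2 kcal/mol under the calculated value.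

The last question is how far each bond has come at the saddle point. For this purpose bond orders are Wiberg bond orders in the IAO basis and charges are IAO charges, at B3LYP-D3(BJ)/def2-SVP. Of the two breaking bonds, C8-C5 stands at 74% of its change in bond order at the transition state, whereas C3-H3 stands at 18% of its change in bond order. Of the two forming bonds, C8-C3 stands at 51% of its change in bond order, and C5-H3 stands at 14% of its change in bond order. Over the whole set, on average the four forming and breaking bonds stand at 39% of their change in bond order. Regarding the position of the saddle point on the path, the blind forecast that the transition state would be central does not hold: this is an early transition state.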